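In `CC(=O)[C:4]#[N+:2][O-:5].O=[N+]([O-])[CH:3]=[CH2:9]>>CC(=O)[C:4]1=[N:2][O:5][C@H:3]([N+](=O)[O-])[CH2:9]1` two bonds have to be made, C4-C9 and O5-C3, and no bond has to be broken outright. Two bonds are kept at a reduced order: C4-N2 drops to a double bond and C9-C3 drops to a single bond.

Take the structures one at a time. One partner, `CC(=O)[C:4]#[N+:2][O-:5]`, is a nitrile oxide. Its chain of three atoms runs from C4 through N2 to O5: C4 is triply bonded to N2, N2 bears a formal positive charge, and O5, bonded to N2, bears a formal negative charge. C4 also carries an acetyl group. The other partner, `[CH2:9]=[CH:3][N+](=O)[O-]`, is nitroethene. C3 carries the nitro group and one hydrogen, and C9 is a methylene end, doubly bonded to C3.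

C4 and O5 are the two ends of the chain, and C3 and C9 are the two ends of the alkene, so the ends can pair off and a ring closes. The pairing as drawn joins C4 to the methylene carbon C9 and joins O5 to the nitro-bearing carbon C3.

The product, `CC(=O)[C:4]1=[N:2][O:5][C@H:3]([N+](=O)[O-])[CH2:9]1`, is an isoxazoline, with a five-membered ring made of C4, N2, O5, C3 and C9. C4 and N2 remain joined by a double bond within the ring, and C4 keeps its acetyl group. C9 is now a ring methylene between C3 and C4. C3 is bonded to O5, keeps its nitro group and its hydrogen, and is drawn as a stereocentre with one defined configuration. N2 and O5 bear no formal charge in the product, while the nitro group keeps the formal charges it has on the left.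

C4-C9 and O5-C3 form in the same step, and the reacting atoms at its saddle point form a ring of five atoms.

Energies are electronic, at B3LYP-D3(BJ)/def2-SVP; the barrier is counted from the complex of the two partners; each number in a solvent rests on single points at the gas-phase geometries and is set against the gas phase; 0.5 kcal/mol or less counts as about the same. The calculation assigns this step a barrier of 12.0 kcal/mol in the gas phase. With the conductor-like model, acetonitrile lowers the barrier by 2.0 kcal/mol; toluene lowers it by 1.1 kcal/mol. With SMD, acetonitrile lowers the barrier by 2.5 kcal/mol; toluene lowers it by 1.1 kcal/mol. The conductor-like model and SMD lie within 0.5 kcal/mol of each other in the barrier, for each solvent. The charges are IAO charges. The labelled atoms are the nitrile oxide's carbon C4, nitrogen N2 and oxygen O5 and the alkene carbons C3 and C9; at them C4-C9 and O5-C3 form, C4-N2 drops to a double bond and C9-C3 drops to a single bond. At the transition state the labelled atoms bear 0.18 e less charge, signs aside, than at the reactant end of the path. Take 100 steps computed alike whose labelled atoms bear over 0.10 e less charge, signs aside, at the transition state: acetonitrile in the conductor-like model lowers the barrier in 31 of them, leaves it about the same in 36 and raises it in 33; this step is among the 31 with the lower barrier; in SMD acetonitrile lowers this step's barrier.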